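We start with what is on the board. The dipole is `O=C1CC[N+:5](=[CH2:9])[N-:2]1`: a five-membered ring in which N5 carries the formal positive charge and the exocyclic methylene C9, while N2 carries the formal negative charge and sits next to the ring carbonyl. Two alkenes meet it. One is `C1CC1[CH:8]=[CH2:3]`, with a methylene end C3 and a cyclopropyl group on C8. The other is `C=CC[CH:8]=[CH2:3]`, with the same methylene end and an allyl group on C8. We draw the whole cyclopropyl case as `O=C1CC[N+:5](=[CH2:9])[N-:2]1.C1CC1[CH:8]=[CH2:3]>>O=C1CC[N:5]2[CH2:9][CH2:3][C@H:8](C3CC3)[N:2]12`. Two bonds form in each member: C9-C3 forms at the methylene end, and N2-C8 forms at the substituted carbon. C3-C8 drops to a single bond, and C9-N5 drops to a single bond. The one change between the members is the group on C8, and C8 is itself a reacting atom.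

From the structures one would expect the acyl group on N2 to pull electron density out of the dipole. The alkene would then supply the electrons. The forecaster reasoned that the allyl group would act like an ordinary primary alkyl chain. Its remote double bond was taken to offer only weak inductive donation, which is mistaken, as such a bond weakly withdraws electrons by induction. The bent bonds of the cyclopropyl ring should conjugate with the neighbouring double bond and raise the filled frontier orbital of the alkene further than an open chain would. The forecaster argued that the ring would also polarise the alkene, with C3 richer in electrons and C8 able to carry positive character. The forecaster judged any penalty from the size of the ring to be small. The forecaster concluded that the cyclopropyl member would have the lower barrier and also guessed by how much.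

What follows is electronic energy at ωB97M-V/def2-TZVP on geometries from B3LYP-D3(BJ)/def2-SVP in the gas phase, with each barrier counted from the separated molecules, wherever nothing else is named. The members are compared by their endo transition states, and the exo ones are left out. The blind forecast that the cyclopropyl member would have the lower barrier holds: the barrier in electronic energy above the separated molecules at ωB97M-V/def2-TZVP//B3LYP-D3(BJ)/def2-SVP in the gas phase for the cyclopropyl member, 7.7 kcal/mol, is lower than that for the allyl member, 9.5 kcal/mol. On the size of the gap, the blind forecast of 1.3 kcal/mol for the gap by which the cyclopropyl member would lie below the other, both barriers taken in electronic energy above the separated molecules at ωB97M-V/def2-TZVP//B3LYP-D3(BJ)/def2-SVP in the gas phase, came out 0.5 kcal/mol too small, which counts as a hit. Member against member, the barrier in electronic energy above the separated molecules at ωB97M-V/def2-TZVP//B3LYP-D3(BJ)/def2-SVP in the gas phase of the allyl member lies 1.8 kcal/mol above that of the cyclopropyl member.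

What do the two transition states look like? The group stands on C8. We look at N2-C8, then at C9-C3, in each member. By bond order is meant the Wiberg bond order in the IAO basis, at B3LYP-D3(BJ)/def2-SVP. The two members are about the same in the mean share of their change in bond order that the two forming bonds have made, the share of its change in bond order that C9-C3 has made, the share of its change in bond order that N2-C8 has made and the synchronicity, all at the transition state. As for position on the path, the transition state is early in both members.

Where does the step end? Each product has two five-membered rings that share N2 and N5, with the cyclopropyl or allyl group on C8. The reaction energy in electronic energy between the separate, relaxed molecules of the two sides at ωB97M-V/def2-TZVP//B3LYP-D3(BJ)/def2-SVP in the gas phase for the cyclopropyl member, -47.5 kcal/mol, and that for the allyl member, -47.2 kcal/mol, are about the same. Beside these we set one last pair of barriers: the barrier in electronic energy above the separated molecules at B3LYP-D3(BJ)/def2-SVP in the gas phase for the cyclopropyl member, 2.1 kcal/mol, is lower than that for the allyl member, 4.1 kcal/mol.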